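The forecaster's first thought on seeing `C(F)(F)(F)CO[C@:4]([NH2+:9]CCC)([C@@H]1[C@@]2([C@H](C(C)C)CC1)CC=C(C)[C@H](O)C2)[O-:10].[nH:6]1[c:5](cccc1)=[O:2]>>C1C[C@@H](C(C)C)[C@]2([C@H]1[C@@:4]([NH:9]CCC)(OCC(F)(F)F)[OH:10])CC=C(C)[C@H](O)C2.[c:5]1([OH:2])cccc[n:6]1` was that a charge-separated adduct should be very poorly stabilized in the gas phase.

What do the structures show? In the substrate, C4 carries N9, O10, the oxygen of the trifluoroethoxy group and a ring carbon. N9 bears a positive charge and O10 a negative one. The pyridone brings H6 on N6 and O2 on C5. O10-H6 and H9-O2 form, while N9-H9 and N6-H6 break. In the products, N9 is neutral and O10 bears the former H6, and O2 bears the former H9 on a ring whose N6 has lost H6. The drawing shows a proton relay through 2-pyridone that turns a zwitterionic tetrahedral adduct into the neutral one.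

How high should the barrier be? The forecaster reasoned that the alkoxide would be strongly basic and that the ammonium would be unusually acidic. It concluded that both driving forces would be large, so the step should be strongly exergonic. Little heavy-atom reorganization should be needed, and the forecaster argued that the pyridone would span the two sites. It thought that a high-energy reactant should face an easy climb.

And the transition state? The forecaster reasoned that a strongly downhill step should make the transition state early for H9. It expected N9-H9 to be stretched only moderately, and it expected H9 to stand at a fairly long distance from O2.

A neural network potential named OrbMol v2 yielded both energies and geometries. The measure is gas-phase free energy (298 K, 1 atm, low modes treated after Grimme), from the reactant-side minimum; at the reactant end the molecules lie together as a single complex.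

What does the calculation put on the barrier? The step carries a reaction energy of -2.5 kcal/mol from the first minimum to the last, where the products lie together as one complex. At this level, and from complex to complex, the step is less exergonic than the forecaster expected. For the climb itself the computation shows a barrier that comes to 2.3 kcal/mol. The blind forecast of 3.0 kcal/mol for the barrier was 0.7 kcal/mol too high. Just one starting conformer and arrangement of the partners was followed.

How far has H6 moved between N6 and O10? The Wiberg bond orders are those of GFN2-xTB. The optimised structures have N6-H6 of length 1.05 Å at the reactant end of the path and an N6-H6 distance of 1.36 Å at the saddle. On the oxygen side they show O10-H6 measuring 0.99 Å at the path's product end and an O10-H6 distance of 1.14 Å in the transition structure. The saddle point has N6-H6 with a bond order of 0.35 and O10-H6 with a bond order of 0.51. The two carbon-oxygen bonds on the list come to C4-O10 with a bond order of 1.11 and O2-C5 with a bond order of 1.36.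

The remaining question is H9. Its two bonds carry N9-H9 with a bond order of 0.63 and H9-O2 with a bond order of 0.25.

Now the distances around this proton. On the nitrogen side the calculation finds N9-H9 of length 1.05 Å at the reactant end of the path and an N9-H9 distance of 1.14 Å at the saddle point. The guess of 1.18 Å for N9-H9 ended up 0.04 Å too long.

On the oxygen side the structures show H9-O2 measuring 1.00 Å at the product end of the path and an H9-O2 distance of 1.41 Å in the transition state. The guess of 1.38 Å for H9-O2 ended up 0.03 Å too short. The potential approximates ωB97M-V/def2-TZVPD. The energy of the saddle point was lowered by three tenths of a kcal/mol, to match DFT on like steps.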